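`[cH:5]1[cH:9][n:2][n:1][cH:10][n:7]1.CC(C)C[CH:4]=[CH2:8]>>CC(C)C[C@@H:4]1[C@@H:10]2[N:1]=[N:2][C@@H:9]([CH:5]=[N:7]2)[CH2:8]1`

`[cH:5]1[cH:9][n:2][n:1][cH:10][n:7]1.[CH2:8]=[CH2:4]>>[CH:5]1=[N:7][C@@H:10]2[N:1]=[N:2][C@H:9]1[CH2:8][CH2:4]2`

One class holds both reactions shown: taken from left to right as drawn, either one is a Diels-Alder reaction of an azine with an alkene or allene.

Both reactions start from the same azine, a six-membered ring of C5, C9, N2, N1, C10 and N7, and in both the alkene carbons are C4 and C8. On the left-hand side of each reaction stand that azine and an alkene: in the isobutyl member an alkene with an isobutyl group on C4, in the hydrogen member ethene. On the right-hand side of each stands one bicyclic adduct. The adduct has two bonds that the left-hand side does not have, C9-C8 and C10-C4. In it C9 and C10 are bridgeheads, joined by three bridges of two atoms each: N2-N1, C5-N7 and C8-C4. C8-C4 drops to a single bond. N2-N1 and C5-N7 each rise to a double bond. C9-N2, N1-C10, C5-C9 and C10-N7 each drop to a single bond. The one group that changes sits on C4: the isobutyl member has an isobutyl group where the hydrogen member has a hydrogen. C4 is itself an atom whose bonds change, so the group stands directly on such an atom on both sides: on the alkene carbon on the left, on the bridge carbon bonded to C10 on the right.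

The same structures, those optimised in the gas phase, are used in both media; the level B3LYP-D3(BJ)/def2-SVP and electronic energy are common to the four reaction energies; one definition serves both members: right-hand side less left-hand side, taken between the separate, relaxed molecules of the two sides; lower means further towards the negative; at 1.0 kcal/mol or less apart, two reaction energies are too close to call.

In the gas phase the reaction energy of the isobutyl member is -16.1 kcal/mol and that of the hydrogen member -18.0 kcal/mol: the hydrogen member is lower in reaction energy by 1.9 kcal/mol.

For the reaction energy in a conductor-like polarizable continuum model of toluene the calculation returns -15.7 kcal/mol for the isobutyl member and -17.6 kcal/mol for the hydrogen member: a difference of 1.9 kcal/mol, and the hydrogen member lies lower.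

The hydrogen member's reaction energy less the isobutyl member's equals the energy of an exchange on paper, in which the hydrogen member's reaction runs forwards and the isobutyl member's backwards.

Between the gas phase and the conductor-like model of toluene the shifts in reaction energy are +0.4 kcal/mol for the isobutyl member, +0.4 kcal/mol for the hydrogen member; the difference is -1.9 kcal/mol both times: unchanged to the tenth.

From 277 reactions of this class 319 pairs were formed and counted: the median sizes are 0.9 kcal/mol for the shift of a reaction energy and 0.4 kcal/mol for the change of a difference; in eight pairs out of ten the change stays at 0.7 kcal/mol or less; of 233 pairs with a lower member in the gas phase, that member is still the lower in the conductor-like model of toluene in 217, the other one in none, and the call is too close in 16; this pair was itself counted for the class.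

On a further pair from this class, the difference in the gas phase is kept as the estimate in the conductor-like model of toluene, with 0.7 kcal/mol either way covering eight cases out of ten; of the 233 ranked pairs the ranking survives in 217; one reaction energy alone shifts by 0.9 kcal/mol in the median, at least double the 0.4 kcal/mol of a difference; the counts compare one setting with the other and give no verdict on the continuum model.

The rule holds exactly here: the difference is the same to the tenth at both settings; the ranking is the same both times: the hydrogen member lies lower in the gas phase and in the conductor-like model of toluene.

How often such an estimate holds was counted on some computed cases of the class; for further cases it may hold less often.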